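Which atoms react in the step `C/[N+:7]([CH2-:9])=[CH:3]/C#N.N#C[C:5]#[CH:1]>>C[N:7]1[CH2:9][C:5](C#N)=[CH:1][C@H:3]1C#N`, and what does each carry as drawn?

The first molecule, `[CH2-:9]/[N+:7](C)=[CH:3]\C#N`, holds a chain of three atoms: C9, N7 and C3. C9 is a methylene end with a formal negative charge. N7 bears a methyl group and a formal positive charge, and a double bond joins it to C3. C3 bears a hydrogen and a cyano group. The second molecule, `[CH:1]#[C:5]C#N`, is a terminal alkyne: C1 bears a hydrogen, C5 bears a cyano group, and a triple bond joins the two.

As drawn, from left to right, this step is a 1,3-dipolar cycloaddition of an azomethine ylide to an alkyne.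

The product, `C[N:7]1[CH2:9][C:5](C#N)=[CH:1][C@H:3]1C#N`, is one neutral molecule with a five-membered ring of N7, C9, C5, C1 and C3. C3-C1 forms, and C9-C5 forms, joining the methylene end to the alkyne carbon that bears the cyano group. No drawn bond is gone entirely. C1-C5, a triple bond in the alkyne, is a double bond in the product. The carbon-nitrogen double bond at C3 is a single bond on the product side, and both formal charges are gone. C3 now has four different neighbours, a hydrogen, a cyano group, N7 and C1, and is drawn with one configuration.

Reaction energies are differences between the separate, relaxed molecules of the two sides; the two levels differ in how the energy is computed, not in the structures: the geometries are those of B3LYP-D3(BJ)/def2-SVP; all energies are electronic energies in the gas phase.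

From B3LYP/def2-SVP to B3LYP-D3(BJ)/def2-SVP this step's reaction energy goes from -66.5 kcal/mol to -72.2 kcal/mol, a shift of -5.7 kcal/mol.

For this class (482 counted steps), the shift has a median of -7.4 kcal/mol, eight of ten from -9.2 kcal/mol to -6.0 kcal/mol; this step, one of those counted, lies over that span.

For a further step in this class, the reaction energy at B3LYP-D3(BJ)/def2-SVP is estimated as the one at B3LYP/def2-SVP less 7.4 kcal/mol, with a margin of 1.8 kcal/mol, that span's farthest reach from its median; such a margin covers the move from one level to the other and says nothing of the error left at the second.

This step by the rule: -66.5 kcal/mol less 7.4 kcal/mol comes to -73.9 kcal/mol; at B3LYP-D3(BJ)/def2-SVP the calculation gives -72.2 kcal/mol, 1.7 kcal/mol away, inside the margin; since the margin is the span's longer side, a step beyond the end nearer the median can still lie inside it.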